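`[H]/N=[CH:2]\[CH:4]=[C:5](\CN)[O:1]C`

Student: If I swap the aminomethyl group on C5 for a plain amino group, what happens to this fragmentation?

Tutor: Begin with what both reactions share. Each reactant is a chain in which an imine carbon, C2, is bonded to C4, and C4 is double-bonded to C5, which bears the methoxy oxygen O1. Here is the aminomethyl member: `[H]/N=[CH:2]\[CH:4]=[C:5](\CN)[O:1]C>>[H]/N=[CH:2]\[O:1]C.NC[C:5]#[CH:4]`. The amino member is `[H]/N=[CH:2]\[CH:4]=[C:5](\N)[O:1]C>>[H]/N=[CH:2]\[O:1]C.N[C:5]#[CH:4]`. Between reactant and products, three bonds change as drawn. C2-O1 forms. C4-C2 breaks. C5-O1 breaks. C4 and C5 are left as the two carbons of an alkyne, and the methoxy group sits on C2 in the imidate product `[H]/N=[CH:2]\[O:1]C`, common to both. At the saddle point the four atoms O1, C2, C4 and C5 form a ring.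

What is changed is the group on C5, an atom that gives up its bond to oxygen. In one member the nitrogen is bonded to C5 directly; in the other a methylene group stands between them. How high is each barrier? Which bond at the saddle point responds to the change?

For the energies, the level is B3LYP-D3/TZVP in the gas phase and the energies are given in electronic energy, unless something else is named; a barrier is counted from the reactant as the data set optimised it on its own. The energies are the RGD1 data set's own, at B3LYP-D3/TZVP; the set assigned each saddle point to its reaction with a trained classifier and reports no path followed from any of them at a DFT level; bond orders and charges are ours, at B3LYP-D3(BJ)/def2-SVP on the data set's geometries. The calculation gives this result: from the amino member to the aminomethyl member the barrier in electronic energy at B3LYP-D3/TZVP in the gas phase (above the reactant as the data set optimised it on its own) goes up by 4.9 kcal/mol, from 85.3 kcal/mol to 90.2 kcal/mol.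

Now the two saddle points, set side by side. The group stands on C5. The bond to ask about is C5-O1, and the calculation finds that C5-O1 at the transition state of the amino member, 2.21 Å, is longer than that bond at the transition state of the aminomethyl member, 2.00 Å. Next is the other breaking bond, C4-C2: C4-C2 at the transition state of the aminomethyl member, 1.75 Å, is longer than that bond at the transition state of the amino member, 1.58 Å. For the forming bond, C2-O1 at the transition state of the amino member, 1.67 Å, is longer than that bond at the transition state of the aminomethyl member, 1.63 Å.

Lengths are one measure; shares of change are another, and for those bond orders are Wiberg bond orders in the IAO basis, at B3LYP-D3(BJ)/def2-SVP on the data set's geometries. Within the amino member, at the transition state of the amino member, C5-O1 is further along than C2-O1, and C2-O1 is further along than C4-C2 at the transition state of the amino member. In the other member, C5-O1 is further along than C4-C2 at the transition state of the aminomethyl member, and at the transition state of the aminomethyl member, C2-O1 is further along than C4-C2. Averaged over the three bonds, the mean share of their change in bond order that the three forming and breaking bonds have made at the transition state of the amino member, 54%, and that at the transition state of the aminomethyl member, 58%, are about the same, and the transition state is central in both members. On how evenly the bonds change, the synchronicity at the transition state of the aminomethyl member, 0.87, is larger than that at the transition state of the amino member, 0.72.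

As for the two product sides, the calculation finds that the reaction energy in electronic energy at B3LYP-D3/TZVP in the gas phase (between the molecules of the two sides, each as the data set optimised it on its own) for the amino member, 40.0 kcal/mol, is higher than that for the aminomethyl member, 32.7 kcal/mol.

Which distance at the transition state goes with the barrier in this pair?

In this pair the lower barrier in electronic energy at B3LYP-D3/TZVP in the gas phase goes with the longer C5-O1 distance at the transition state.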